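Which bonds change in `COc1ccccc1[C:4]#[C:5][CH2:1][O:6][CH:7]=[CH2:2]>>COc1ccccc1[C:4]([CH2:2][CH:7]=[O:6])=[C:5]=[CH2:1]`, and how far does the barrier of this step move between two kinds of calculation?

C2-C4 is the one bond that has to be made, and O6-C1 is the one bond that has to be broken. As drawn, from left to right, this step is a propargyl Claisen-type [3,3]-sigmatropic rearrangement to an allene.

Take the reactant as drawn. It is a propargyl vinyl ether, and its reacting atoms make one chain of six atoms: C4, C5, C1, O6, C7, C2. C4 and C5 are joined by a triple bond. C4 carries an ortho-methoxyphenyl group and bears no hydrogen. C5 has C1 as its other neighbour and also bears no hydrogen. C1 is a methylene carbon between the alkyne and the ether oxygen O6. On the other side of O6 stands the vinyl group: C7 bears one hydrogen, C2 is a methylene end, and a double bond joins the two. The methoxy group and the benzene ring hold none of the bonds that change.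

C2 and C4 are the two ends of the chain, and at the saddle point the reacting atoms form a ring of six atoms. The chain is cut at O6-C1 in the same step. The other bonds change order: C7-O6 rises to a double bond, C2-C7 drops to a single bond, C1-C5 rises to a double bond, and C5-C4 drops from a triple to a double bond.

The product holds an aldehyde at C7 and an allene running through C4, C5 and C1, with C1 as its methylene end. C4 now bears the aryl group and C2, and C2 is a methylene carbon linking C4 to the aldehyde carbon.

Electronic energies in the gas phase, barriers from the reactant at its lowest located minimum; both levels on geometries from B3LYP-D3(BJ)/def2-SVP. From B3LYP-D3(BJ)/def2-SVP to ωB97M-V/def2-TZVP this step's barrier goes from 28.2 kcal/mol to 33.2 kcal/mol: by +5.0 kcal/mol. The 112 steps of its class computed alike show +4.7 kcal/mol in the median for that change, eight of ten between +4.0 kcal/mol and +6.5 kcal/mol: this step lies inside that span. A next step of this class computed alike: its barrier at B3LYP-D3(BJ)/def2-SVP plus the class's median, give or take 1.8 kcal/mol, is what to expect at ωB97M-V/def2-TZVP: it held in eight of ten or more of these steps. Tried on this step: 32.9 kcal/mol expected, 33.2 kcal/mol found at ωB97M-V/def2-TZVP: off by 0.3 kcal/mol, inside the allowance.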